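`C[C:4]#[N+:5][CH2-:8].C[C:2]#[C:3]c1cccc(C#N)c1`

Each reacting atom can be read off the drawing by what it carries: C4 bears a methyl group, C8 two hydrogens, C2 a methyl group, and C3 a benzene ring with a cyano group meta to the point of attachment, in `C[C:4]#[N+:5][CH2-:8].C[C:2]#[C:3]c1cccc(C#N)c1>>C[C:4]1=[N:5][CH2:8][C:2](C)=[C:3]1c1cccc(C#N)c1`.

The step drawn here, read from left to right, is a 1,3-dipolar cycloaddition of a nitrile ylide to an alkyne.

In the ylide `[CH2-:8][N+:5]#[C:4]C`, C4 is triply bonded to N5 and N5 is singly bonded to C8, with a formal positive charge on N5 and a formal negative charge on C8, the methylene end. The alkyne `C[C:2]#[C:3]c1cccc(C#N)c1` has the triple bond C3-C2 between its two substituted carbons, and neither of these carbons holds a hydrogen. Two bonds form: C4-C3 links the ylide carbon with the methyl group to the alkyne carbon with the aryl ring, and C8-C2 links the methylene end to the alkyne carbon with the methyl group. C3-C2 is a double bond in the product `C[C:4]1=[N:5][CH2:8][C:2](C)=[C:3]1c1cccc(C#N)c1`, and the carbon-nitrogen triple bond of the ylide is a double bond there as well. The new ring in that product has five members and holds no formal charge, with N5 now an imine nitrogen and C8 a ring methylene.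

One level throughout, B3LYP-D3(BJ)/def2-SVP, gas phase, geometries and harmonic frequencies included; in this class two molecules meet at the saddle point; each barrier is taken from the separated molecules.

No vibration is ever at rest; what all of them keep at absolute zero is the zero-point energy, and its change enters the barrier.

+0.7 kcal/mol: that is the correction of this step, whose barrier is 5.3 kcal/mol in electronic energy and 6.0 kcal/mol with zero-point energy.

+0.9 kcal/mol is the median correction over 167 of the class's steps, and +0.5 kcal/mol to +1.2 kcal/mol holds four in five of them; the step told here lies inside that range.

For a further step of the class: its electronic barrier plus 0.9 kcal/mol, margin 0.4 kcal/mol: enough in at least four of five counted steps.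

For this step the sum is 6.2 kcal/mol, the computed barrier 6.0 kcal/mol: a gap of 0.2 kcal/mol, inside the margin.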